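`C/[N+:6]([CH2-:9])=[CH:7]\c1ccc(F)cc1.Cl[C:2]#[CH:5]`

What does one group on C2 do to this ring closure, at the barrier and at the transition state? The chloro member is drawn as `C/[N+:6]([CH2-:9])=[CH:7]\c1ccc(F)cc1.Cl[C:2]#[CH:5]>>C[N:6]1[CH2:9][C:2](Cl)=[CH:5][C@@H:7]1c1ccc(F)cc1`, the methyl member as `C/[N+:6]([CH2-:9])=[CH:7]\c1ccc(F)cc1.C[C:2]#[CH:5]>>C[N:6]1[CH2:9][C:2](C)=[CH:5][C@H:7]1c1ccc(F)cc1`. Both start from the same partner, `[CH2-:9]/[N+:6](C)=[CH:7]/c1ccc(F)cc1`, in which C9 carries the formal negative charge and N6 the formal positive charge, while C7, doubly bonded to N6, bears the fluorophenyl ring. C7-C5 and C9-C2 are the two new bonds, and a five-membered ring closes with N6 in it. C7-N6 drops to a single bond. C5-C2, a triple bond in the drawing, is a double bond in the product. The changed group stands on C2, an atom that receives a new bond, and C5 at the other end of the triple bond bears a hydrogen.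

Two questions come before any talk of effects. Does the swap touch the barrier at all? Does it touch the new bond at C2 alone, or both new bonds? A claim about barriers needs its terms stated: the level is ωB97M-V/def2-TZVP//B3LYP-D3(BJ)/def2-SVP in the gas phase, the energies are given in electronic energy and a barrier is counted from the separated molecules, unless something else is named. In the calculation, going from the chloro member to the methyl member raises the barrier in electronic energy above the separated molecules at ωB97M-V/def2-TZVP//B3LYP-D3(BJ)/def2-SVP in the gas phase by 2.4 kcal/mol, from -1.6 kcal/mol to 0.8 kcal/mol.

That settles the first question, and the transition states come next. The group stands on C2. The bond to ask about now is C9-C2, the new bond at that atom. How long is it in each member? C9-C2 at the transition state of the methyl member, 2.45 Å, is shorter than that bond at the transition state of the chloro member, 2.51 Å. And what of C7-C5, the new bond at the other end of the triple bond? C7-C5 at the transition state of the methyl member, 2.45 Å, is shorter than that bond at the transition state of the chloro member, 2.62 Å. How do the two distances stand against each other within one member? C9-C2 at the transition state of the chloro member, 2.51 Å, is shorter than C7-C5, 2.62 Å; C7-C5 at the transition state of the methyl member, 2.45 Å, and C9-C2, 2.45 Å, are about the same.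

Distances are one thing, and the bonds themselves are another. How far has each bond come? Bond orders are Wiberg bond orders in the IAO basis, at B3LYP-D3(BJ)/def2-SVP. For C9-C2, the share of its change in bond order that C9-C2 has made at the transition state of the chloro member, 16%, and that at the transition state of the methyl member, 21%, are about the same. For C7-C5, the share of its change in bond order that C7-C5 has made at the transition state of the methyl member, 20%, is larger than that at the transition state of the chloro member, 14%. Within each member, does one of the two bonds stand further along? At the transition state of the chloro member, C9-C2 and C7-C5 are about equally far along, and C9-C2 and C7-C5 are about equally far along at the transition state of the methyl member. Where on the path do these saddle points stand? The transition state is early in both members.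

A sceptic also wants to know where the step ends. The reaction energy in electronic energy between the separate, relaxed molecules of the two sides at ωB97M-V/def2-TZVP//B3LYP-D3(BJ)/def2-SVP in the gas phase for the methyl member, -88.5 kcal/mol, is higher than that for the chloro member, -97.3 kcal/mol. One more check on the barriers: what do the energies from the geometry method give? The barrier in electronic energy above the separated molecules at B3LYP-D3(BJ)/def2-SVP in the gas phase for the chloro member, -2.9 kcal/mol, is lower than that for the methyl member, -0.5 kcal/mol. And the C7-C5 distance at the transition state: does it go with the barrier in this pair?

In this pair the lower barrier in electronic energy above the separated molecules at ωB97M-V/def2-TZVP//B3LYP-D3(BJ)/def2-SVP in the gas phase goes with the longer C7-C5 distance at the transition state.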